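`O=[C:9]1[CH:2]=[C:7](Br)[C@@H:5]1F>>O=[C:9]=[CH:2]/[C:7](Br)=[CH:5]\F`

`O=[C:9]1[CH:2]=[C:7](c2ccncc2)[C@@H:5]1F>>O=[C:9]=[CH:2]/[C:7](c1ccncc1)=[CH:5]\F`

The two reactions shown share their class: either one, taken from left to right as drawn, is an electrocyclic ring opening of a cyclobutenone to a vinylketene.

Same in both reactions: the carbons C9, C2, C7 and C5, with oxygen on C9 and fluorine on C5. On the left-hand side of the bromo member and of the 4-pyridyl member stands a cyclobutenone. Its ring has four members, all carbon. C9-C5 closes that ring, C9 carries the carbonyl oxygen, and C2 and C7 share the ring's carbon-carbon double bond. On the right-hand side stands an open-chain vinylketene, with oxygen at one end and fluorine at the other.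

The bond changes, once for both: C9-C5 breaks and the ring is gone. C9-C2 rises to a double bond, which makes the ketene unit running from the oxygen through C9 to C2. C7-C5 rises to a double bond too. C2-C7 drops to a single bond.

The one group that differs stands on C7: a bromine atom in the bromo member, a pyridine ring in the 4-pyridyl member, attached through the ring carbon opposite its nitrogen. On both sides of each reaction the group sits directly on an atom whose bonds change. On the right-hand side, C7 is the chain carbon between C2 and C5.

Lower means further towards the negative; at 1.0 kcal/mol or less apart, two reaction energies are too close to call; the same structures, those optimised at B3LYP-D3(BJ)/def2-SVP, are used at both levels; for both members the reaction energy is taken between the reactant and the product, each at its lowest located minimum, right-hand side less left-hand side; only the level changes; the reaction energies stay electronic and in the gas phase.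

At B3LYP/def2-SVP, -5.2 kcal/mol is computed as the reaction energy of the bromo member, -2.6 kcal/mol as that of the 4-pyridyl member; the two differ by 2.6 kcal/mol, with the bromo member the lower.

The reaction energies at B3LYP-D3(BJ)/def2-SVP are -5.7 kcal/mol (the bromo member) and -3.7 kcal/mol (the 4-pyridyl member); the bromo member's reaction energy is the lower of the two, by 2.0 kcal/mol.

Run the 4-pyridyl member's reaction forwards and the bromo member's backwards, on paper: the energy of that exchange is the 4-pyridyl member's reaction energy less the bromo member's.

The bromo member's reaction energy shifts by -0.5 kcal/mol between B3LYP/def2-SVP and B3LYP-D3(BJ)/def2-SVP; the 4-pyridyl member's shifts by -1.1 kcal/mol: the difference goes from +2.6 kcal/mol to +2.0 kcal/mol, a change of 0.6 kcal/mol.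

For 350 pairs from 307 reactions of the class, 0.4 kcal/mol is the median size of a difference's change, 0.6 kcal/mol that of a reaction energy's shift; in eight pairs out of ten the change is 0.8 kcal/mol or less; a lower member is named at B3LYP/def2-SVP in 253 pairs; at B3LYP-D3(BJ)/def2-SVP that member stays lower in 238, gives way in none, and the call is too close in 15; that count includes this pair.

If the pair is a new one of this class, the difference at B3LYP-D3(BJ)/def2-SVP can be put equal to the one at B3LYP/def2-SVP, a rule that is off by 0.8 kcal/mol or less eight times out of ten; in 238 of the 253 ranked pairs the lower member stays the same; the 0.4 kcal/mol of a difference compares with 0.6 kcal/mol for a reaction energy on its own: larger, though not double; whether either level is right in itself, these counts do not say.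

Held against that rule, this pair's difference changes by 0.6 kcal/mol, within the rule's 0.8 kcal/mol; at B3LYP/def2-SVP as at B3LYP-D3(BJ)/def2-SVP, the lower reaction energy belongs to the bromo member.

How often such an estimate holds was counted on some computed cases of the class; for further cases it may hold less often.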